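`CCC(=O)[N-:7][N+:9](C)=[CH2:2].N#CC[C:5]#[CH:6]>>CCC(=O)[N:7]1[N:9](C)[CH2:2][C:5](CC#N)=[CH:6]1`

`CCC(=O)[N-:7][N+:9](C)=[CH2:2].c1cc([C:5]#[CH:6])co1>>CCC(=O)[N:7]1[N:9](C)[CH2:2][C:5](c2ccoc2)=[CH:6]1`

Each of the two reactions drawn here, read from left to right, is a 1,3-dipolar cycloaddition of an azomethine imine to an alkyne.

The single change between the two structures is the group on C5: the cyanomethyl member carries a methylene unit bearing a cyano group there, and the 3-furyl member carries a furan ring, joined through the ring carbon one atom removed from the ring oxygen. The azomethine imine is the same molecule in both members. Its N7 has a formal negative charge and bears a propanoyl group; its N9 has a formal positive charge, bears a methyl group and is double-bonded to the methylene carbon C2. The partner in each member is a terminal alkyne, with C6 bearing hydrogen and C5 bearing the varied group. In each reaction two bonds form, C2-C5 and N7-C6, and no bond is drawn as breaking. C2-N9 drops to a single bond, and C5-C6, a triple bond in the alkyne, is a double bond in the product. The varied group sits directly on a reacting atom: C5 is one end of the new bond C2-C5. Each product is neutral and holds a five-membered ring of two adjacent nitrogens and three carbons. The propanoyl and methyl groups stay on the ring nitrogens, and the varied group stays on a carbon of the ring double bond.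

The zero of both barriers is the separated molecules; each structure is the one optimised in the gas phase, with the solvent model added by a single-point calculation; which barrier is the lower is said only for gaps over 1.0 kcal/mol; all barriers here are electronic energies from one level, B3LYP-D3(BJ)/def2-SVP.

The cyanomethyl member's barrier stands at 6.8 kcal/mol and the 3-furyl member's at 9.6 kcal/mol in the gas phase; the gap is 2.8 kcal/mol, and the lower barrier is the cyanomethyl member's.

For the cyanomethyl member the barrier in a conductor-like polarizable continuum model of toluene is 8.8 kcal/mol, for the 3-furyl member it is 11.0 kcal/mol: the cyanomethyl member has the lower barrier, by 2.2 kcal/mol.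

Between the gas phase and the conductor-like model of toluene the two barriers move by +2.0 kcal/mol (the cyanomethyl member) and +1.4 kcal/mol (the 3-furyl member); taken as the 3-furyl member's barrier less the cyanomethyl member's, the gap is +2.8 kcal/mol in the gas phase and +2.2 kcal/mol in the conductor-like model of toluene, a move of 0.6 kcal/mol.

Among 150 counted pairs that 171 reactions of the class form, the same change of medium moves a barrier by 1.8 kcal/mol in the median and a pair's gap by 0.3 kcal/mol, sizes without sign; eight of ten gaps move by 0.7 kcal/mol or less; where the gap is called in the gas phase, in 104 pairs, the order holds in the conductor-like model of toluene in 92, turns in none and is too close to call in 12; the class's count takes in this pair too.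

If a further pair of this class is in question, the estimate of the gap in the conductor-like model of toluene is the gap in the gas phase, to within 0.7 kcal/mol in eight cases of ten; a barrier by itself moves by 1.8 kcal/mol in the median, at least twice as far as a gap (0.3 kcal/mol); the 0.7 kcal/mol comes from the spread of the gaps' moves and says nothing of the error of the continuum model.

This pair's own move of the gap, 0.6 kcal/mol, lies within the 0.7 kcal/mol that covers eight cases of ten; and the order stands: the lower barrier is the cyanomethyl member's in the gas phase and in the conductor-like model of toluene.

How often such an estimate holds was counted on some computed cases of the class; for further cases it may hold less often.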